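Which groups sit on the reacting atoms of `CC[C:9]1=[CH:2][CH2:6][S:7](=O)(=O)[C@H:8]1C>>CC/[C:9]([CH:2]=[CH2:6])=[CH:8]/C.O=[S:7]=O`? C9 carries an ethyl group, C8 a methyl group and one hydrogen, C2 one hydrogen, C6 two hydrogens, and S7 two oxygens, each drawn doubly bonded to it. C8 is the one stereocentre of the left side. As drawn, from left to right, this step is a cheletropic loss of sulfur dioxide from a 3-sulfolene to a diene.

What stands on each side? The left side is a single molecule, `CC[C:9]1=[CH:2][CH2:6][S:7](=O)(=O)[C@H:8]1C`, a five-membered ring of four carbons and one sulfur. The right side holds two molecules: the open-chain diene `C=C/C(=C\C)CC` and sulfur dioxide, `O=[S:7]=O`, which holds S7 and its two oxygens.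

Which bonds are gone? C6-S7 breaks and C8-S7 breaks, and these are the two ring bonds to sulfur. The ring is open on the product side.

Which bonds are new? The drawing joins no new pair of atoms. C6-C2 rises to a double bond and C9-C8 rises to a double bond, while C2-C9 drops to a single bond. C8 is an alkene carbon on the right side, and the drawing fixes the geometry of its double bond.

Each reaction energy is taken between the separate, relaxed molecules of the two sides; all energies are electronic energies in the gas phase; the geometries come from B3LYP-D3(BJ)/def2-SVP and stay the same at both levels. From B3LYP-D3(BJ)/def2-SVP to ωB97M-V/def2-TZVP this step's reaction energy goes from 11.5 kcal/mol to 20.7 kcal/mol, a shift of +9.2 kcal/mol. Over 493 counted steps of this class, the median shift is +8.8 kcal/mol and eight of ten fall between +7.6 kcal/mol and +10.1 kcal/mol; this step is among those counted and lies inside that span. With a further step of this class in hand, the estimate of the reaction energy at ωB97M-V/def2-TZVP is the value at B3LYP-D3(BJ)/def2-SVP plus 8.8 kcal/mol, give or take 1.3 kcal/mol (how far that span reaches from its median); what the margin covers is the shift's spread among the counted steps, not the error of either level. Applied to this step, the rule turns 11.5 kcal/mol into 20.3 kcal/mol (plus 8.8 kcal/mol); the value computed at ωB97M-V/def2-TZVP is 20.7 kcal/mol; the two values lie 0.4 kcal/mol apart, inside the margin.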